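Note to self, read the structures before touching any energy. The ring in `C[C@@H:5]1[CH:3]=[C:7](Br)[CH2:2][C:1]1=[O:4]` has five atoms: C1, C5, C3, C7 and C2. C1 is the ketone carbon, double-bonded to O4. Its two ring neighbours are C5, a stereocentre that carries the methyl group and a hydrogen, and C2, a methylene. C7 carries the bromine, with C2 on one side and a double bond to C3 on the other.

The step as drawn: `C[C@@H:5]1[CH:3]=[C:7](Br)[CH2:2][C:1]1=[O:4]>>C/[CH:5]=[CH:3]/[C:7](Br)=[CH2:2].[C-:1]#[O+:4]`. As drawn, from left to right, this step is a cheletropic loss of carbon monoxide from a cyclic ketone to a diene.

Both ring bonds at C1 go: C5-C1 breaks and C2-C1 breaks. In the drawn products, C5-C3 rises to a double bond, C7-C2 rises to a double bond and C3-C7 drops to a single bond. C1-O4 ends as the triple bond of carbon monoxide, with a formal minus on C1 and a formal plus on O4. The methyl group stays on C5 and the bromine on C7, now on an open chain.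

The saddle point and the minima on both sides were optimised at B3LYP-D3(BJ)/def2-SVP, in gas phase. Every other level here is a single point on those geometries. What is open for this one saddle point? How high is the barrier at the level of the geometry? What do the single points give on the same structures? Where does the reaction energy stand at each level?

Now the energies. Barriers are counted from the reactant at its lowest located minimum; unless something else is named they are given in electronic energy, in the gas phase, at B3LYP-D3(BJ)/def2-SVP. Taking C1 out of the ring costs a barrier of 51.5 kcal/mol in electronic energy above the reactant at its lowest located minimum at B3LYP-D3(BJ)/def2-SVP in the gas phase.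

Next comes B3LYP-D3(BJ)/def2-TZVP. On the same saddle point and minima, the calculation has a barrier of 47.8 kcal/mol in electronic energy above the reactant at its lowest located minimum at B3LYP-D3(BJ)/def2-TZVP//B3LYP-D3(BJ)/def2-SVP in the gas phase.

Then ωB97X-D/def2-SVP. This single point brings a barrier of 60.0 kcal/mol in electronic energy above the reactant at its lowest located minimum at ωB97X-D/def2-SVP//B3LYP-D3(BJ)/def2-SVP in the gas phase.

Then ωB97X-D/def2-TZVP. Here the structures carry a barrier of 56.1 kcal/mol in electronic energy above the reactant at its lowest located minimum at ωB97X-D/def2-TZVP//B3LYP-D3(BJ)/def2-SVP in the gas phase.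

Now the two sides of the step as separate molecules, `C[C@@H]1C=C(Br)CC1=O` on the left, `C=C(Br)/C=C/C` and `[C-]#[O+]` on the right. The step stands at a 26.9 kcal/mol reaction energy in electronic energy between the separate, relaxed molecules of the two sides at B3LYP-D3(BJ)/def2-SVP in the gas phase. The first of the single points has a 20.4 kcal/mol reaction energy in electronic energy between the separate, relaxed molecules of the two sides at B3LYP-D3(BJ)/def2-TZVP//B3LYP-D3(BJ)/def2-SVP in the gas phase. The second brings a 31.7 kcal/mol reaction energy in electronic energy between the separate, relaxed molecules of the two sides at ωB97X-D/def2-SVP//B3LYP-D3(BJ)/def2-SVP in the gas phase. The third comes to a 25.5 kcal/mol reaction energy in electronic energy between the separate, relaxed molecules of the two sides at ωB97X-D/def2-TZVP//B3LYP-D3(BJ)/def2-SVP in the gas phase.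

Back to the barrier, for the difference each single point makes against the level of the geometry, in the same order. To begin with, going from B3LYP-D3(BJ)/def2-SVP to B3LYP-D3(BJ)/def2-TZVP//B3LYP-D3(BJ)/def2-SVP, in electronic energy in the gas phase, lowers the barrier, counted from the reactant at its lowest located minimum, by 3.7 kcal/mol. For the next one, going from B3LYP-D3(BJ)/def2-SVP to ωB97X-D/def2-SVP//B3LYP-D3(BJ)/def2-SVP, in electronic energy in the gas phase, raises the barrier, counted from the reactant at its lowest located minimum, by 8.4 kcal/mol. And for the one that remains, going from B3LYP-D3(BJ)/def2-SVP to ωB97X-D/def2-TZVP//B3LYP-D3(BJ)/def2-SVP, in electronic energy in the gas phase, raises the barrier, counted from the reactant at its lowest located minimum, by 4.6 kcal/mol.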